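`C[CH2:9]OC(N)(N)[CH:7]=[O:1]`

The bonds to be made are C9-C7 and O1-H9, the bond to be broken is C9-H9, and all three can be read from the labelled reaction `C[CH2:9]OC(N)(N)[CH:7]=[O:1]>>C[CH:9]1OC(N)(N)[CH:7]1[OH:1]`. The steps of its class are taken from two public data sets and computed anew: those in which the same pattern of bonds between the same elements forms, breaks and changes in order. The reactant `C[CH2:9]OC(N)(N)[CH:7]=[O:1]` is an open chain with no ring. Its one carbonyl group is an aldehyde: C7 bears a hydrogen, is doubly bonded to O1, and is joined to an unlabelled carbon. That unlabelled carbon carries two amino groups and an ether oxygen, has four single bonds and bears no hydrogen. The ether oxygen is bonded in turn to C9, the methylene carbon of an ethyl group. C9 bears the methyl group of that ethyl group, the ether oxygen and two hydrogens, one of which is H9. The other hydrogen on C9 is unlabelled, and no bond to it changes as drawn. The bonds of the two amino groups and of the methyl group stay as they are in the drawn structures. Two bonds form in this step and one breaks. C9-H9 breaks and O1-H9 forms, C9-C7 forms, and C7-O1 drops to a single bond. At the saddle point the reacting atoms C9, C7, O1 and H9 form a ring of four atoms. The product `C[CH:9]1OC(N)(N)[CH:7]1[OH:1]` holds a new ring, drawn with four atoms: C9, the ether oxygen, the unlabelled carbon and C7. C7 now bears a hydroxyl group made up of O1 and the former H9, and C9 bears the methyl group and one hydrogen. The geometries come from B3LYP-D3(BJ)/def2-SVP; the barriers, electronic energies in the gas phase, count from the minimum at the reactant end of the path. From M06-2X/def2-TZVP to ωB97M-V/def2-TZVP this step's barrier goes from 82.6 kcal/mol to 81.7 kcal/mol: by -0.9 kcal/mol. Of its class 95 steps are computed alike: for them that move has a median of -0.4 kcal/mol, and eight of ten lie between -1.8 kcal/mol and +0.6 kcal/mol: this step lies inside that span. A small median move, -0.4 kcal/mol: what counts on a next step of this class computed alike is the allowance, 1.4 kcal/mol around the barrier at M06-2X/def2-TZVP with the median added: it held in eight of ten or more of these steps. This step's own sum, 82.2 kcal/mol, misses its barrier at ωB97M-V/def2-TZVP by 0.5 kcal/mol: within the allowance; with nothing added the two barriers lie 0.9 kcal/mol apart; this step is one of the 95 steps counted.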